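`c1ccc([N+:3](=[CH2:4])[O-:5])cc1.Fc1cc(F)cc([C:9]#[CH:7])c1`

Five atoms make up the ring in which the bonds change: C4, N3 and O5 of `c1ccc([N+:3](=[CH2:4])[O-:5])cc1`, joined by C7 and C9 of `Fc1cc(F)cc([C:9]#[CH:7])c1`. In the nitrone, N3 carries the phenyl ring and a formal positive charge, O5 carries a formal negative charge, and C4 is a methylene end. In the alkyne, C7 carries hydrogen and C9 carries the aromatic ring with its two fluorine atoms. C4 and O5 each have to bond to one carbon of the triple bond, and that can happen in two ways.

On the substituted carbon at carbon path, `c1ccc([N+:3](=[CH2:4])[O-:5])cc1.Fc1cc(F)cc([C:9]#[CH:7])c1>>Fc1cc(F)cc([C:9]2=[CH:7][O:5][N:3](c3ccccc3)[CH2:4]2)c1`, C4-C9 and O5-C7 form. The new ring runs N3, O5, C7, C9, C4, with the substituted carbon beside the methylene carbon. On the substituted carbon at oxygen path, `c1ccc([N+:3](=[CH2:4])[O-:5])cc1.Fc1cc(F)cc([C:9]#[CH:7])c1>>Fc1cc(F)cc([C:9]2=[CH:7][CH2:4][N:3](c3ccccc3)[O:5]2)c1`, C4-C7 and O5-C9 form. This ring runs N3, O5, C9, C7, C4, with the substituted carbon beside oxygen. In each drawn product, C4-N3 drops to a single bond and a double bond joins C7 and C9.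

Charges are IAO charges and bond orders are Wiberg bond orders in the IAO basis, at B3LYP-D3(BJ)/def2-SVP. Where along each path does the transition state stand? The transition state is early in both paths.

Which of the two orientations has the smaller barrier, and by how much? The level is ωB97M-V/def2-TZVP//B3LYP-D3(BJ)/def2-SVP in the gas phase, the energies are given in electronic energy and a barrier is counted from the separated molecules, unless something else is named. Going from the substituted carbon at oxygen path to the substituted carbon at carbon path raises the barrier in electronic energy above the separated molecules at ωB97M-V/def2-TZVP//B3LYP-D3(BJ)/def2-SVP in the gas phase by 1.2 kcal/mol, from 8.6 kcal/mol to 9.8 kcal/mol. The substituted carbon at oxygen path is favoured over the substituted carbon at carbon path, of the paths computed.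

What do the two product sides come to? One has a reaction energy of -54.0 kcal/mol in electronic energy between the separate, relaxed molecules of the two sides at ωB97M-V/def2-TZVP//B3LYP-D3(BJ)/def2-SVP in the gas phase on the substituted carbon at carbon path. The other has a reaction energy of -55.0 kcal/mol in electronic energy between the separate, relaxed molecules of the two sides at ωB97M-V/def2-TZVP//B3LYP-D3(BJ)/def2-SVP in the gas phase on the substituted carbon at oxygen path.

What separates the two transition states? The two paths are about the same in the mean share of their change in bond order that the two forming bonds have made and the charge on C4, all at the transition state. The next question concerns how evenly each pair of new bonds has advanced. The synchronicity at the transition state of the substituted carbon at oxygen path, 0.71, is smaller than that at the transition state of the substituted carbon at carbon path, 0.94. Which bond has come further in each structure? At the transition state of the substituted carbon at carbon path, O5-C7 and C4-C9 are about equally far along. On the other path, C4-C7 is further along than O5-C9 at the transition state of the substituted carbon at oxygen path.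

Where does the charge sit in the ring? At the oxygen atom, the charge on O5 at the transition state of the substituted carbon at carbon path, -0.41 e, is more positive than that at the transition state of the substituted carbon at oxygen path, -0.45 e. The two alkyne carbons of one structure carry -0.09 e on C9 at the transition state of the substituted carbon at carbon path and -0.12 e on C7. Those of the other structure carry -0.23 e on C7 at the transition state of the substituted carbon at oxygen path and 0.01 e on C9.

One further comparison concerns the barriers themselves: the barrier in electronic energy above the separated molecules at B3LYP-D3(BJ)/def2-SVP in the gas phase on the substituted carbon at carbon path, 5.1 kcal/mol, is higher than that on the substituted carbon at oxygen path, 2.9 kcal/mol.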